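Let us begin with what the forecaster could see, and what it could not see. It had the two drawn structures, the list of bonds that change, and the question. It had no number from any calculation. You are in the same position for a moment, so look with me at the reactant `O=c1[nH]c[c:9]([NH2:2])[nH:7]1` and at the product `O=C(/[NH+]=C\[C-:9]=[NH:2])[NH2:7]`.

What can you read from the drawing alone? The reactant is a ring of five atoms with a carbonyl group between two ring nitrogens. C9 is a ring carbon, and it carries the exocyclic amino nitrogen N2, which bears H2. C9 is also joined to the ring nitrogen N7. In the step the ring bond C9-N7 breaks. The bond N2-H2 breaks as well, and N7-H2 forms. The ring therefore opens to a chain, drawn with a negative formal charge on C9 and a positive one on the other nitrogen of the former ring. The reacting atoms H2, N2, C9 and N7 make up a ring of four atoms at the transition state.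

How did the forecaster reason from this? The forecaster argued that a proton crossing such a four-centre arrangement would meet an unfavourable geometry. It reasoned that opening the ring should cost the stabilisation of the delocalised ring system on top of the bond itself. The forecaster judged that the charge-separated open chain would be poorly stabilised, so the product should lie high above the reactant. From that the forecaster inferred that the transition state would look like the product and should count as late. It expected the proton to be past the midpoint of its journey at the saddle point, with the old bond to N2 stretched and that the new bond to N7 would be close to made. For the barrier the forecaster expected a very high value.

Now to the calculation, geometry before energy. The saddle point shows lengths of 2.38 Å for N7-H2 and 1.03 Å for N2-H2 and 2.78 Å for C9-N7 at the transition state. For reference, the calculation gives a C9-N7 distance of 1.41 Å at the reactant end of the path and an N2-H2 distance of 1.02 Å. Where does the proton end up? The calculation gives an N7-H2 distance of 1.01 Å at the product end of the path.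

Lengths are one way to look at a bond, and you will want a second one. A word on terms: by bond order is meant the Wiberg bond order in the IAO basis, by charge the IAO charge, at B3LYP-D3(BJ)/def2-SVP. On that scale, C9-N7 stands at 98% of its change in bond order at the transition state, while N2-H2 stands at 9% of its change in bond order. For the new bond to the proton, N7-H2 stands at 4% of its change in bond order. As for the sequence, along the path N2-H2 lags behind C9-N7, and along the path N2-H2 and N7-H2 change together. Does the path pause in between? The path has a single stage.

Which atom takes up the charge as the ring opens? The calculation puts -0.33 e on N7 at the reactant end of the path and then -0.70 e on N7 at the transition state.

What is moving at the top of the path? The saddle point has a single imaginary frequency of 263i cm-1, and of the stretching of the three forming and breaking bonds in the imaginary mode, N7-H2 makes up 87%.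

Now you need an energy, and with it a convention: what follows is electronic energy at M06-2X/def2-TZVP on geometries from B3LYP-D3(BJ)/def2-SVP in the gas phase wherever nothing else is named, with each barrier counted from the minimum at the reactant end of the path. The calculation gives a barrier of 74.1 kcal/mol in electronic energy above the minimum at the reactant end of the path at M06-2X/def2-TZVP//B3LYP-D3(BJ)/def2-SVP in the gas phase. For the whole step it gives a reaction energy of 26.3 kcal/mol in electronic energy between the minima at the two ends of the path at M06-2X/def2-TZVP//B3LYP-D3(BJ)/def2-SVP in the gas phase.

That leaves the verdicts, item by item. On the height of the barrier: the blind forecast of 72.0 kcal/mol for the barrier in electronic energy above the minimum at the reactant end of the path at M06-2X/def2-TZVP//B3LYP-D3(BJ)/def2-SVP in the gas phase came out 2.1 kcal/mol too low. On the bond that the proton leaves: the blind forecast of 1.35 Å for N2-H2 at the transition state came out 0.32 Å too long. On the bond that the proton makes: the forecast of 1.25 Å for N7-H2 came out 1.13 Å too short. On the character of the saddle point: the blind forecast that the transition state would be late does not hold: the transition state is early.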